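`C[C@@H:7]1[CH:5]=[C:3](c2ccco2)[CH2:2][C:8]1=[O:4]`

Take the reactant as drawn and start at the carbonyl carbon, C8. It carries O4 and sits in a five-membered ring, bonded to two ring neighbours. On one side stands C7, which bears a methyl group and a hydrogen. On the other side stands C2, a plain methylene. Each neighbour is joined onward to one end of the ring double bond: C7 to C5, which carries only a hydrogen, and C2 to C3, which carries the furan ring. So the double bond lies across the ring from the carbonyl, and the furan ring hangs on one of its ends. Here is the step, with labels on the reacting atoms: `C[C@@H:7]1[CH:5]=[C:3](c2ccco2)[CH2:2][C:8]1=[O:4]>>C/[CH:7]=[CH:5]\[C:3](c1ccco1)=[CH2:2].[C-:8]#[O+:4]`.

As drawn, from left to right, this step is a cheletropic loss of carbon monoxide from a cyclic ketone to a diene.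

What has to change? Compare the two sides of the arrow. C7-C8 and C2-C8 both break, and C8 leaves with O4 as carbon monoxide. C5-C3 drops to a single bond, while C7-C5 and C3-C2 each rise to a double bond and C8-O4 rises to a triple bond. Now read the open chain from one end: C7 with its methyl group, then C5, then C3 with the furan ring, and C2 as a methylene end.

What would one expect from these structures alone? The forecaster reasoned that both ring bonds to C8 would go in a single event, with one transition state and no intermediate. It expected the two bonds to part out of step. The forecaster argued that C7-C8 would be the weaker bond because of the methyl group on C7. Lengthening that bond should build allylic character across C7, C5 and C3, and that character should spread into the furan ring. So C7-C8 should run ahead, with C2-C8 following in the same smooth stage. The forecaster reasoned that the carbonyl carbon would have to pass through a bent, partly broken geometry. It thought the methyl and furyl groups would ease that cost somewhat. The forecaster concluded that the transition state would be central, with both bonds clearly stretched and the carbon monoxide not yet free.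

Now walk along the path. Energies are given in electronic energy at B3LYP-D3(BJ)/def2-SVP in the gas phase, unless something else is named, and a barrier is counted from the minimum at the reactant end of the path. By bond order is meant the Wiberg bond order in the IAO basis, by charge the IAO charge.

Keep your eye on the two ring bonds to C8. For each one you want a length and a bond order, with the energy of the molecule beside them. What do they look like as the energy comes close to its maximum? 51% into the stretch of the path in which the bonds change, the electronic energy at B3LYP-D3(BJ)/def2-SVP in the gas phase stands at 57.2 kcal/mol above the minimum at the reactant end of the path; C7-C8 is 2.13 Å long (bond order 0.40), C2-C8 is 2.10 Å long (0.45). Set the two lengths against each other, then the two bond orders.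

How high is the top itself? The transition state comes with a barrier in electronic energy above the minimum at the reactant end of the path at B3LYP-D3(BJ)/def2-SVP in the gas phase that comes to 57.4 kcal/mol. Beside it stands a barrier in electronic energy above the minimum at the reactant end of the path at ωB97M-V/def2-TZVP//B3LYP-D3(BJ)/def2-SVP in the gas phase that comes to 60.5 kcal/mol. The blind forecast of 44.0 kcal/mol for the barrier in electronic energy above the minimum at the reactant end of the path at B3LYP-D3(BJ)/def2-SVP in the gas phase came out 13.4 kcal/mol too low.

Where does that maximum lie? The transition state lies at 55% of the stretch of the path in which the bonds change. As to its position, the blind forecast that the transition state would be central does not hold: judged by how far the bond changes have come, the transition state is late.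

Do the two ring bonds go one after the other? Compare their progress marks. C7-C8 reaches half of its change at 46% of the stretch of the path in which the bonds change, and C2-C8 reaches half of its change at 48% of that stretch. C7-C8 and C2-C8 are about equally far along at the transition state. The sequence next: the blind forecast that C7-C8 would change before C2-C8 along the path does not hold: along the path C7-C8 and C2-C8 change together.

And the shape of the whole path? The forecast that the path would run in one stage holds: along the path the bonds change in one stage.

Go on past the maximum to the far edge of the stretch. How much still ties C8 to its two ring neighbours there? 100% into the stretch of the path in which the bonds change, the electronic energy at B3LYP-D3(BJ)/def2-SVP in the gas phase stands at 42.0 kcal/mol above the minimum at the reactant end of the path; C7-C8 is 2.67 Å long (bond order 0.05), C2-C8 is 2.63 Å long (0.06). At 100% of that stretch the path is not yet at its end: the energy there lies 10.4 kcal/mol above the minimum at the product end of the path. The step has a 31.6 kcal/mol reaction energy in electronic energy between the minima at the two ends of the path at B3LYP-D3(BJ)/def2-SVP in the gas phase.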